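`CC(=O)O[C@:3]1(C)[CH2:4][CH:7]=[N:2]1>>CC(=O)O/[C:3](C)=[N:2]/[CH:7]=[CH2:4]`

`C[C@:3]1(c2ccc(Br)cc2)[CH2:4][CH:7]=[N:2]1>>C/[C:3](c1ccc(Br)cc1)=[N:2]\[CH:7]=[CH2:4]`

The two reactions drawn here belong to one class: read from left to right, each is a four-electron ring opening of a 1-azetine.

What stays the same in both reactions is the ring and what happens to it. In the acetoxy member and in the 4-bromophenyl member alike, the starting material is a four-membered ring of three carbons and one nitrogen, with a carbon-nitrogen double bond inside the ring. Going round it, N2 is double-bonded to C7, C7 carries one hydrogen and is joined to the methylene carbon C4, C4 is joined to C3, which carries no hydrogen, and C3 closes back onto N2. One bond breaks, C4-C3, and the ring opens. In the same step, C4-C7 rises to a double bond, N2-C3 rises to a double bond, and C7-N2 drops to a single bond. C3 carries a methyl group in both reactants. The one group that is changed is the other substituent on C3, directly on an atom that loses a ring bond: the acetoxy member has an acetoxy group there, bound through oxygen, and the 4-bromophenyl member has a phenyl ring bound through carbon, with bromine para to C3. Each product is an open chain: C4 is a terminal methylene double-bonded to C7, C7 is single-bonded to N2, and N2 is double-bonded to C3, which keeps its methyl group and the changed group.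

The numbers compared are electronic energies in the gas phase; two barriers that lie 1.0 kcal/mol or less apart count as too close to call; both levels are asked on one set of geometries, optimised at B3LYP-D3(BJ)/def2-SVP; a barrier means, for both members, the height above the reactant at its lowest located minimum.

The acetoxy member's barrier stands at 28.8 kcal/mol and the 4-bromophenyl member's at 30.5 kcal/mol at B3LYP/def2-SVP; the gap is 1.7 kcal/mol, and the lower barrier is the acetoxy member's.

At B3LYP-D3(BJ)/def2-SVP the calculation gives 28.8 kcal/mol for the acetoxy member and 30.5 kcal/mol for the 4-bromophenyl member, a gap of 1.7 kcal/mol with the acetoxy member as the lower.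

Going from B3LYP/def2-SVP to B3LYP-D3(BJ)/def2-SVP, the barrier of the acetoxy member moves by 0.0 kcal/mol, that of the 4-bromophenyl member by 0.0 kcal/mol; the gap, the 4-bromophenyl member's barrier less the acetoxy member's, stays at +1.7 kcal/mol: no move, to the tenth.

For the 399 pairs counted in this class, which 336 reactions make up, the median size of a barrier's move is 0.3 kcal/mol, that of a gap's move 0.2 kcal/mol; 0.8 kcal/mol or less holds for eight of ten gaps; among the 266 pairs with a called gap at B3LYP/def2-SVP the order is the same at B3LYP-D3(BJ)/def2-SVP for 254, the other way round for none and too close to call for 12; this pair is one of those counted.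

With a further pair of the class in view, take the gap at B3LYP/def2-SVP as the estimate of the gap at B3LYP-D3(BJ)/def2-SVP, usually to within 0.8 kcal/mol; a single barrier moves further, though by less than twice as much: 0.3 kcal/mol in the median against 0.2 kcal/mol; what is counted is how the change of level carries through a pair, not the error of either level.

For this pair the gap's move is 0.0 kcal/mol: within the 0.8 kcal/mol of eight in ten; the pair's order holds: the acetoxy member has the lower barrier at B3LYP/def2-SVP and at B3LYP-D3(BJ)/def2-SVP.

How often such an estimate holds was counted on some computed cases of the class; for further cases it may hold less often.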